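I start from `[N-:1]=[N+:5]=[O:8].Fc1ccccc1[C:2]#[CH:3]>>Fc1ccccc1-[c:2]1[n:1][n:5][o:8][cH:3]1`. The bonds to make are O8-C3 and N1-C2. I look for a bond that has to break outright, and the drawing shows none. C3-C2 is a triple bond on the left, and O8-N5 and N5-N1 are double bonds; all three stay as links of the new ring. So I walk round that ring: C2, N1, N5, O8, C3, and back to C2. That makes five atoms. The terminal nitrogen N1 goes to C2, the carbon that carries the benzene ring with its fluorine. The oxygen O8 goes to C3, the alkyne carbon that carries hydrogen.

The step drawn here, read from left to right, is a 1,3-dipolar cycloaddition of nitrous oxide to an alkyne.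

Now I commit to the questions. How high is the saddle point of this step? Which number do I call the barrier, when one saddle point can carry several? How far does that number move when I keep the structures and change the level?

I need a convention before any energy. Unless something else is named, barriers are counted from the separated molecules and given in electronic energy, in the gas phase, at ωB97M-V/def2-TZVP//B3LYP-D3(BJ)/def2-SVP. I write down the number that I will set the others beside. The calculation gives a 29.9 kcal/mol barrier in electronic energy above the separated molecules at ωB97M-V/def2-TZVP//B3LYP-D3(BJ)/def2-SVP in the gas phase.

Now the level of theory. I leave the geometries alone and take the energies again. Keeping the structures of the saddle point and of the minima on both sides as B3LYP-D3(BJ)/def2-SVP gave them, the barrier in electronic energy above the separated molecules in the gas phase is 25.4 kcal/mol at B3LYP-D3(BJ)/def2-SVP, 23.2 kcal/mol at B3LYP-D3(BJ)/6-31G(d), 29.7 kcal/mol at ωB97X-D/def2-SVP and 29.9 kcal/mol at ωB97M-V/def2-TZVP. That is four numbers for one saddle point.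

Next I go from the level that built the geometries to two of the others, one at a time. Going from B3LYP-D3(BJ)/def2-SVP to B3LYP-D3(BJ)/6-31G(d)//B3LYP-D3(BJ)/def2-SVP, in electronic energy in the gas phase, lowers the barrier, counted from the separated molecules, by 2.2 kcal/mol. Then I make the other move. Going from B3LYP-D3(BJ)/def2-SVP to ωB97X-D/def2-SVP//B3LYP-D3(BJ)/def2-SVP, in electronic energy in the gas phase, raises the barrier, counted from the separated molecules, by 4.3 kcal/mol.

Where does the step lead? I follow the path to its end, the ring `Fc1ccccc1-c1conn1`. The step shows a reaction energy of -37.7 kcal/mol in electronic energy between the minima at the two ends of the path at B3LYP-D3(BJ)/def2-SVP in the gas phase. The step has a reaction energy of -39.9 kcal/mol in electronic energy between the minima at the two ends of the path at ωB97M-V/def2-TZVP//B3LYP-D3(BJ)/def2-SVP in the gas phase.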